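`C[C@H:5]1[CH:2]=[C:3](Oc2ccccc2)[O:1]1`

A methyl group sits on C5 and a phenoxy group on C3 in the reaction `C[C@H:5]1[CH:2]=[C:3](Oc2ccccc2)[O:1]1>>C/[CH:5]=[CH:2]/[C:3](Oc1ccccc1)=[O:1]`. As drawn, from left to right, this step is a four-electron ring opening of a 2H-oxete. The reactant `C[C@H:5]1[CH:2]=[C:3](Oc2ccccc2)[O:1]1` is a ring of four atoms, running O1, C3, C2, C5, and closed by the bond from C5 back to O1. C3 and C2 share the one double bond of this ring. C3 bears two oxygens by single bonds: the ring oxygen O1 and the oxygen of the phenoxy group. C2 bears one hydrogen and no other substituent. C5 is the saturated ring carbon; its four partners are O1, C2, the methyl group and one hydrogen. It is the one stereocentre of the reactant as drawn. The phenyl ring stands outside the four-membered ring, attached to C3 through its oxygen, and none of its bonds is among those that change. The bond from the methyl group to C5 and the bond from the phenoxy oxygen to C3 also remain as drawn. Four bonds change, all of them within the ring. O1-C5 breaks, and it is the one bond lost. O1-C3 rises to a double bond, C2-C5 rises to a double bond, and C3-C2 drops to a single bond. The product `C/[CH:5]=[CH:2]/[C:3](=[O:1])Oc1ccccc1` is an open-chain phenyl ester. In it, C3 is a carbonyl carbon bearing O1 and the phenoxy group, and the new double bond between C2 and C5 carries the ester carbon on C2 and the methyl group on C5, trans as drawn. In this class one molecule passes through the saddle point; level, geometries and harmonic frequencies: B3LYP-D3(BJ)/def2-SVP, gas phase; both barriers count from the reactant at its lowest located minimum. Added here is the change in zero-point energy, the energy that a molecule's vibrations keep even at absolute zero. In electronic energy 17.5 kcal/mol, with zero-point energy 15.6 kcal/mol: this reaction's correction comes to -1.9 kcal/mol. Over 212 counted reactions of the class: a median of -1.8 kcal/mol, -2.0 kcal/mol to -1.3 kcal/mol for four in five. A margin of 0.5 kcal/mol around the electronic barrier less 1.8 kcal/mol took in at least four in five of these reactions: keep it for a further reaction. Here: 17.5 kcal/mol less 1.8 kcal/mol leaves 15.7 kcal/mol, against 15.6 kcal/mol computed: 0.1 kcal/mol apart, inside the margin.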